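A: Start with the drawing, `C[CH:7]([CH3:5])[CH:4]1C[CH2:8]1`. C7 carries a methyl group, the methyl carbon C5 with H5, and the ring carbon C4. C4 sits in a three-membered ring next to C8, which bears H8.

B: And the products?

A: `[CH2:5]=[CH:7]C`, `[CH:4]1=[CH:8]C1` and `[H][H]`. C5-H5 breaks, C7-C4 breaks, C8-H8 breaks, and H5-H8 forms. C7-C5 rises to a double bond, and C4-C8 rises to a double bond inside the small ring. The reacting atoms make a ring of six.

B: What would one guess from that alone?

A: The forecaster reasoned that six electrons would move around this ring of atoms in a closed-shell way. It thought the step should be costly, because a new bond between two hydrogens would have to be built while both are still held by carbon. The forecaster argued that the spare methyl group on C7 would help only mildly. It reasoned that a double bond inside a three-membered ring should make the products costly, so the transition state was expected to look like the products.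

B: And the sequence?

A: The forecaster expected the ring hydrogen to loosen from its carbon ahead of the joining of the two hydrogens. It pictured the skeleton and the hydrogens loosening in an opening part, and it expected the hydrogens to join in a second part, so that the path would run in two parts.

B: Then follow the path. What conventions apply?

A: For the energies, the level is B3LYP-D3(BJ)/def2-SVP in the gas phase and the energies are given in electronic energy, unless something else is named; a barrier is counted from the minimum at the reactant end of the path. For the bonding, charges are IAO charges and bond orders are Wiberg bond orders in the IAO basis.

B: Take the middle of the stretch. Where do the two hydrogens stand relative to each other and to their carbons?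

A: 50% into the stretch of the path in which the bonds change, the electronic energy at B3LYP-D3(BJ)/def2-SVP in the gas phase stands at 107.1 kcal/mol above the minimum at the reactant end of the path; H5-H8 is 0.96 Å long (bond order 0.48), C5-H5 is 1.59 Å long (0.39), C7-C4 is 2.33 Å long (0.41), C8-H8 is 1.49 Å long (0.42).

B: Where does the top of the path lie?

A: The transition state comes at 61% of the stretch of the path in which the bonds change. On its position, the blind forecast that the transition state would be late holds: judged by how far the bond changes have come, the transition state is late.

B: How do the three breaking bonds stand against one another there?

A: At the transition state, C5-H5, C7-C4 and C8-H8 are about equally far along.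

B: How high is it?

A: The calculation gives a 109.8 kcal/mol barrier in electronic energy above the minimum at the reactant end of the path at B3LYP-D3(BJ)/def2-SVP in the gas phase. With the second functional on the same geometry it gives a 116.5 kcal/mol barrier in electronic energy above the minimum at the reactant end of the path at ωB97M-V/def2-TZVP//B3LYP-D3(BJ)/def2-SVP in the gas phase.

B: And the guess on the height?

A: The blind forecast of 88.0 kcal/mol for the barrier in electronic energy above the minimum at the reactant end of the path at B3LYP-D3(BJ)/def2-SVP in the gas phase came out 21.8 kcal/mol too low.

B: Now the ordering of the ring hydrogen against the new bond.

A: For the ring hydrogen, C8-H8 reaches half of its change at 48% of the stretch of the path in which the bonds change. For the new bond, H5-H8 reaches half of its change at 51% of that stretch. On the sequence, the blind forecast that C8-H8 would change before H5-H8 along the path stays open: the calculation does not settle it.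

B: And the overall shape of the path?

A: The forecast that the path would run in two stages does not hold: the path runs in one stage.

B: Finish at the product end. What remains of the old bonds, and what is the energy there?

A: 100% into the stretch of the path in which the bonds change, the electronic energy at B3LYP-D3(BJ)/def2-SVP in the gas phase stands at 100.7 kcal/mol above the minimum at the reactant end of the path; H5-H8 is 0.77 Å long (bond order 0.93), C5-H5 is 2.12 Å long (0.04), C7-C4 is 2.55 Å long (0.06), C8-H8 is 2.05 Å long (0.04).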